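On first seeing the structures, the forecaster thought of a formyl group migrating onto a double bond while a three-membered ring closes. What the drawn structures require is plain enough. The reactant `C/[C:7]([CH2:6][CH:1]=O)=[C:3](\N)O` carries an amino and a hydroxyl group on C3, a methyl group on C7, and a methylene carbon C6 that links C7 to the formyl carbon C1. In the product `C[C:7]1([CH:1]=O)[CH2:6][C:3]1(N)O`, C1 is attached to C7, and C6 is joined to C3, so C3, C6 and C7 make up a cyclopropane. C6-C1 breaks, C7-C1 forms, C6-C3 forms, and C3-C7 drops to a single bond.

The forecaster reasoned that three bonding changes in one stroke, with no catalyst, should cost a very high barrier, above what simple pericyclic steps would show. It reasoned that the product should lie above the reactant in energy, since the conjugation of the substituted double bond would be given up for a small ring with four substituents. From that energy difference the forecaster inferred that the transition state should be late. The forecaster pictured the migrating formyl carbon roughly symmetrically over the C6-C7 edge. The breaking bond to C6 was expected to be long already, and the forming bond to C7 was expected to be somewhat longer still.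

The geometry of the saddle point comes first. The reacting atoms form a ring of four atoms there, and the optimised structure has a single imaginary frequency of 542i cm-1. For the migrating carbon's new attachment, the calculation finds C7-C1 measuring 1.53 Å at the transition state, against C7-C1 measuring 1.49 Å at the product end of the path. The blind forecast of 2.15 Å for C7-C1 at the transition state came out 0.62 Å too long. The bond that the formyl carbon gives up starts with C6-C1 measuring 1.51 Å at the reactant end of the path, and the saddle point shows C6-C1 measuring 1.87 Å at the transition state. On this distance, the forecast of 2.05 Å for C6-C1 came out 0.18 Å too long. The ring-closing contact is the remaining one, with C6-C3 measuring 2.33 Å. In the motion across the saddle, C6-C1 makes up 87% of the stretching of the three forming and breaking bonds in the imaginary mode.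

How far each bond has come is a question for the bond orders; charges are IAO charges and bond orders are Wiberg bond orders in the IAO basis, at B3LYP-D3(BJ)/def2-SVP. By that count, C7-C1 has covered 86% of the way to its product bond order at the transition state, and C6-C1 has covered 47% of the way to its product bond order. For the closure of the ring, C6-C3 has covered 23% of the way to its product bond order. The former double bond has a bond order of 1.09 for C3-C7. As for the sequence, along the path C7-C1 changes before C6-C1, and along the path C6-C1 changes before C6-C3; even so, the path runs in one stage. The unevenness is expressed by a synchronicity of 0.67 at the transition state. Averaged over the bonds, the three forming and breaking bonds have made 52% of their change in bond order on average at the transition state. Concerning the place of the saddle point on the path, the blind forecast that the transition state would be late does not hold: the transition state is central.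

The energies remain, and a convention is needed for them: unless something else is named, an energy here is an electronic energy at ωB97M-V/def2-TZVP on geometries from B3LYP-D3(BJ)/def2-SVP in the gas phase, and a barrier is counted from the minimum at the reactant end of the path. Across the whole step the calculation gives a reaction energy of 8.2 kcal/mol in electronic energy between the minima at the two ends of the path at ωB97M-V/def2-TZVP//B3LYP-D3(BJ)/def2-SVP in the gas phase. The height of the saddle point was evaluated with three functionals. Two of them yield a 68.0 kcal/mol barrier in electronic energy above the minimum at the reactant end of the path at B3LYP-D3(BJ)/def2-SVP in the gas phase and a 68.1 kcal/mol barrier in electronic energy above the minimum at the reactant end of the path at M06-2X/def2-TZVP//B3LYP-D3(BJ)/def2-SVP in the gas phase. The third yields a 68.6 kcal/mol barrier in electronic energy above the minimum at the reactant end of the path at ωB97M-V/def2-TZVP//B3LYP-D3(BJ)/def2-SVP in the gas phase. Against this value, the blind forecast of 62.0 kcal/mol for the barrier in electronic energy above the minimum at the reactant end of the path at ωB97M-V/def2-TZVP//B3LYP-D3(BJ)/def2-SVP in the gas phase came out 6.6 kcal/mol too low.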